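Which bonds have to be made and broken in `N#CCC1CC[C:2](=[O+:5][O-:3])[CH2:8]C1>>N#CC[C@H]1CC[C:2]([O:5][OH:3])=[CH:8]C1`? H8-O3 has to form, and H8-C8 has to break.

The step drawn here, read from left to right, is a 1,4-shift of a hydrogen from the syn alkyl group of a carbonyl oxide to its end oxygen.

What does the reactant `N#CCC1CCC(=[O+][O-])CC1` consist of? It is a cyclohexane ring of six carbons. One ring carbon bears a cyanomethyl group, and the ring carbon three bonds away from it in either direction bears the carbonyl oxide.

What sits at the reacting atoms? C2 is a ring carbon doubly bonded to O5, which carries the formal positive charge. O5 is singly bonded to O3, which carries the formal negative charge. C8 is a ring methylene carbon bonded to C2, and H8 is one of its two hydrogens.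

What is new in the product `N#CC[C@@H]1C[CH:8]=[C:2]([O:5][OH:3])CC1`? C2-O5 drops to a single bond, and C8-C2 rises to a double bond, which makes the ring a cyclohexene. C2 now bears a hydroperoxy group with the former H8 on O3, C8 bears one hydrogen, and the formal charges are gone.

Gas phase, electronic energies, barriers from the reactant at its lowest located minimum; the geometries come from B3LYP-D3(BJ)/def2-SVP.

Between B3LYP/def2-SVP and B3LYP-D3(BJ)/def2-SVP this step's barrier moves by +0.1 kcal/mol: from 14.8 kcal/mol to 14.9 kcal/mol.

The moves of 63 steps computed alike in its class have the median +0.2 kcal/mol; eight of ten are found in the span from -0.4 kcal/mol to +1.9 kcal/mol: this step lies inside that span.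

At +0.2 kcal/mol the class's median move adds little, so the allowance matters most; for a next step of this class computed alike, add the class's median to its barrier at B3LYP/def2-SVP and allow 1.7 kcal/mol either way for the barrier at B3LYP-D3(BJ)/def2-SVP: eight of ten or more of the steps counted came within the allowance.

This step's own barriers, 14.8 kcal/mol at B3LYP/def2-SVP and 14.9 kcal/mol at B3LYP-D3(BJ)/def2-SVP, differ by 0.1 kcal/mol; the class's median added gives a sum of 15.0 kcal/mol, 0.1 kcal/mol away: within the allowance.

This step is not among the 63 steps counted.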